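`Br[c:11]1[n:8][n:1][cH:7][n:10][n:3]1.CO[C:5]#[CH:4]>>CO[C:5]1=[CH:4][C@@H:7]2[N:1]=[N:8][C@@:11]1(Br)[N:3]=[N:10]2`

`Brc1ccc(-[c:11]2[n:8][n:1][cH:7][n:10][n:3]2)cc1.CO[C:5]#[CH:4]>>CO[C:5]1=[CH:4][C@H:7]2[N:1]=[N:8][C@:11]1(c1ccc(Br)cc1)[N:3]=[N:10]2`

As drawn, from left to right, either reaction is a Diels-Alder reaction of an azine with an alkyne.

In the bromo member and the 4-bromophenyl member alike, the alkyne partner is methoxyacetylene, and the other partner is a six-membered ring of four nitrogen atoms and two carbon atoms. The alkyne carries the methoxy group on C5 and a hydrogen atom on its terminal carbon, C4. Around the azine ring the atoms run C11, N8, N1, C7, N10, N3, and each ring carbon lies between two nitrogen atoms; C7 bears a hydrogen atom in both members. Two bonds form, C11-C5 and C7-C4, and no bond breaks as drawn. C5-C4 drops to a double bond. Within the former ring, N3-N10 and N8-N1 rise to double bonds, while C11-N3, C11-N8, N10-C7 and N1-C7 drop to single bonds. The one group that changes sits on C11: a bromine atom in the bromo member, and in the 4-bromophenyl member a 4-bromophenyl group bound to C11 through a ring carbon. C11 is a reacting atom that gains a bond, and the varied group stands directly on it. Each product is a bicycle with C11 and C7 as bridgeheads, linked by the three two-atom bridges N8-N1, N3-N10 and C5-C4. C5 keeps the methoxy group, and C11 keeps the varied group.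

Either member's barrier starts from the separated molecules; all barriers here are electronic energies from one level, B3LYP-D3(BJ)/def2-SVP; the energies in both media rest on the geometries optimised in the gas phase; two barriers that lie 1.0 kcal/mol or less apart count as too close to call. For the bromo member the barrier in the gas phase is 9.7 kcal/mol, for the 4-bromophenyl member it is 13.0 kcal/mol: the two lie 3.3 kcal/mol apart, and the bromo member has the lower barrier. In a conductor-like polarizable continuum model of acetonitrile the barrier is 9.0 kcal/mol for the bromo member and 12.7 kcal/mol for the 4-bromophenyl member; the bromo member's is the lower by 3.7 kcal/mol. Between the gas phase and the conductor-like model of acetonitrile the two barriers move by -0.7 kcal/mol (the bromo member) and -0.3 kcal/mol (the 4-bromophenyl member); the 4-bromophenyl member's barrier less the bromo member's makes a gap of +3.3 kcal/mol before the change and of +3.7 kcal/mol after, a move of 0.4 kcal/mol. Over 100 counted pairs, made of 84 reactions of this class, by size, the median move is 0.3 kcal/mol for a barrier and 0.4 kcal/mol for a gap, and eight gaps of ten move by 0.9 kcal/mol or less; 46 of the pairs have a gap that is called in the gas phase: in the conductor-like model of acetonitrile the order is kept in 33 of these, turned round in 1 and too close to call in 12; the class's count takes in this pair too. Should a further pair of this class come up, the gap in the conductor-like model of acetonitrile is estimated as the gap in the gas phase, plus or minus 0.9 kcal/mol in eight cases of ten; a barrier's own median move, 0.3 kcal/mol, does not exceed a gap's 0.4 kcal/mol; these numbers are on the change of medium alone, not on how true the continuum model is. The gap of this pair moves by 0.4 kcal/mol, which lies within the 0.9 kcal/mol that covers eight cases of ten; the order of the two holds, with the bromo member the lower in the gas phase as in the conductor-like model of acetonitrile.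

How often such an estimate holds was counted on some computed cases of the class; for further cases it may hold less often.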